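Start with the groups at the reacting atoms in `C[C:2]#[N+:7][O-:9].CN(c1ccc(C(F)(F)F)cc1)[C:1]#[N:6]>>CN(c1ccc(C(F)(F)F)cc1)[c:1]1[o:9][n:7][c:2](C)[n:6]1`. On the left, C2 carries a methyl group and is triple-bonded to N7, and N7 is bonded to O9. In the other molecule, C1 carries an amine nitrogen and is triple-bonded to N6. The step drawn here, read from left to right, is a 1,3-dipolar cycloaddition of a nitrile oxide to a cyano group.

The first molecule, `C[C:2]#[N+:7][O-:9]`, is acetonitrile oxide, drawn with a formal plus charge on N7 and a formal minus charge on O9. Its two outer atoms, C2 and O9, are the ones that take on new partners. The second molecule, `CN([C:1]#[N:6])c1ccc(C(F)(F)F)cc1`, is a cyanamide, with C1 and N6 as the two atoms of its cyano group. The amine nitrogen on C1 also bears a methyl group and a benzene ring, and that ring has a trifluoromethyl group para to the nitrogen.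

The two molecules join one to one, and no atom is lost. Two bonds form in this step: C2-N6 and O9-C1. C2-N7 and N6-C1, both triple in the drawing of the reactants, are each drawn as a double bond in the product.

What is new in `C[c:2]1[n:7][o:9][c:1](N(C)c2ccc(C(F)(F)F)cc2)[n:6]1` is a five-membered oxadiazole ring made of C1, O9, N7, C2 and N6, drawn with no formal charges. C1 now bears O9, N6 and the amine nitrogen, while C2 bears N6, N7 and the methyl group.

On geometries from B3LYP-D3(BJ)/def2-SVP throughout: electronic energies in the gas phase, with barriers from the separated molecules. The barrier of this step: 14.5 kcal/mol at M06-2X/def2-TZVP; 11.4 kcal/mol at ωB97M-V/def2-TZVP; the move, -3.1 kcal/mol. The class's own record, 67 steps computed alike: a median move of -2.9 kcal/mol, eight of ten from -3.3 kcal/mol to -2.3 kcal/mol: this step lies inside that span. Take what M06-2X/def2-TZVP gives for the barrier of a next step computed alike, add the class's median, and the result estimates the ωB97M-V/def2-TZVP barrier within an allowance of 0.6 kcal/mol: no fewer than eight of ten counted steps lay within the allowance. Left as they are, this step's two barriers are 3.1 kcal/mol apart; adding the median gives 11.6 kcal/mol and leaves 0.2 kcal/mol: within the allowance. The 67 steps counted do not include this step.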